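`C[Si:1](C)(C)[C:9](c1ccoc1)=[O:4]`

Carbon C9 of the reactant carries three groups: the doubly bonded oxygen O4, a furan ring, and a trimethylsilyl group bonded through Si1. The furan ring is five-membered and holds one oxygen. The step as drawn is `C[Si:1](C)(C)[C:9](c1ccoc1)=[O:4]>>C[Si:1](C)(C)[O:4][C:9]c1ccoc1`. As drawn, from left to right, this step is a 1,2-shift of silicon from carbon to oxygen in an acylsilane. On the right of the arrow, Si1 is bonded to O4, and C9 carries just O4 and the furan ring. The Si1-O4 bond forms, the Si1-C9 bond breaks, and C9-O4 drops to a single bond.

From the structures one would expect C9 to end as a singlet carbene. The forecaster reasoned that the step would be clearly uphill and that the transition state would be late. The forecaster expected silicon to lean toward O4 first since silicon tolerates an expanded coordination sphere. It pictured Si1-O4 building up in a bridged arrangement while Si1-C9 would remain largely intact. It reasoned that Si1-C9 would let go only as Si1-O4 became established. It concluded that one transition state would carry both changes with no intermediate. It reasoned that the furan ring and the lone pairs on O4 would feed the empty orbital at C9 and lower the barrier. The forecaster judged the barrier from the balance between the strong silicon-oxygen bond that would form and the cost of a carbene and a broken silicon-carbon bond.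

The path can now be followed through Si1 and its two neighbours. Unless something else is named, an energy here is an electronic energy at B3LYP-D3(BJ)/def2-SVP in the gas phase, and a barrier is counted from the minimum at the reactant end of the path. The bond orders are of Wiberg's kind, in the IAO basis. For Si1 between O4 and C9, at 25% of the stretch of the path in which the bonds change the electronic energy at B3LYP-D3(BJ)/def2-SVP in the gas phase is 34.9 kcal/mol above the minimum at the reactant end of the path, with Si1-O4 at 1.96 Å (bond order 0.31), Si1-C9 at 1.98 Å (0.60).

Where does the transition state lie? The transition state lies at 35% of the stretch of the path in which the bonds change. As for the progress of the two bonds there, the blind forecast that the transition state would be late does not hold: the two forming and breaking bonds have made 50% of their change in bond order at the transition state, on average: by that measure (under 40% early, over 60% late) it is central; where it lies on the way, in per cent of the stretch, is another measure.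

How high is the climb? One answer is a barrier of 28.7 kcal/mol in electronic energy above the minimum at the reactant end of the path at ωB97M-V/def2-TZVP//B3LYP-D3(BJ)/def2-SVP in the gas phase. Beside it stands a barrier of 35.4 kcal/mol in electronic energy above the minimum at the reactant end of the path at B3LYP-D3(BJ)/def2-SVP in the gas phase. The blind forecast of 28.0 kcal/mol for the barrier in electronic energy above the minimum at the reactant end of the path at B3LYP-D3(BJ)/def2-SVP in the gas phase lies 7.4 kcal/mol under the calculated value.

At which points do Si1-O4 and Si1-C9 pass the midpoint of their change? Si1-O4 reaches half of its change at 30% of the stretch of the path in which the bonds change. For the other bond, Si1-C9 reaches half of its change at 41% of that stretch. The blind forecast that Si1-O4 would change before Si1-C9 along the path has the numbers leaning in its favour: they put Si1-O4 ahead, though not by enough on every measure for a firm call. Regarding the shape of the path, the forecast that the path would run in one stage holds: the path runs in one stage.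

Then, for the same atoms Si1, O4 and C9, at 98% of the stretch of the path in which the bonds change the electronic energy at B3LYP-D3(BJ)/def2-SVP in the gas phase is 29.9 kcal/mol above the minimum at the reactant end of the path, with Si1-O4 at 1.76 Å (bond order 0.63), Si1-C9 at 2.46 Å (0.09). Next comes a reaction energy in electronic energy between the minima at the two ends of the path at B3LYP-D3(BJ)/def2-SVP in the gas phase that comes to 28.0 kcal/mol.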